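Let us read the groups off the board in `Br[C:4]([CH:3]=[CH2:1])=[CH2:7].C/[N:5]=[CH:9]/c1cc(F)cc(F)c1>>C[N:5]1[CH2:1][CH:3]=[C:4](Br)[CH2:7][C@@H:9]1c1cc(F)cc(F)c1`. Bromine sits on C4, which stands next to the methylene end C7 and next to C3, and C3 carries the other methylene end C1. In the imine a methyl group sits on N5 and a difluorophenyl ring sits on C9. As drawn, from left to right, this step is a hetero-Diels-Alder reaction of a diene with a heterodienophile. Two bonds must form, C7-C9 and C1-N5, and a ring of six atoms closes. C4-C3 rises to a double bond. C7-C4 drops to a single bond, as do C3-C1 and C9-N5. We follow the exo path, and its reacting atoms form a ring of six atoms at the transition state.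

What should we make of this from the structures alone? The forecaster reasoned that an imine with no strongly withdrawing group would be a poor partner for a simple diene. The forecaster thought the bromine on C4 would do little to help, and that the difluorophenyl group would help only a little. It expected no catalyst to ease the climb. The forecaster reasoned that trading two pi bonds for two sigma bonds should be strongly favourable. It expected the new carbon-nitrogen bond, the bromine and the aryl group to hold that gain to a moderate size.

Before any energy, we fix the convention: unless something else is named, an energy here is an electronic energy at ωB97M-V/def2-TZVP on geometries from B3LYP-D3(BJ)/def2-SVP in the gas phase and a barrier is counted from the separated molecules. For the climb to the saddle point the calculation gives a barrier that comes to 20.8 kcal/mol above the separated molecules, in electronic energy at ωB97M-V/def2-TZVP//B3LYP-D3(BJ)/def2-SVP in the gas phase. The blind forecast of 28.0 kcal/mol for the barrier in electronic energy above the separated molecules at ωB97M-V/def2-TZVP//B3LYP-D3(BJ)/def2-SVP in the gas phase was 7.2 kcal/mol too high.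

Now, where do we start counting? The two partners can meet in a complex, and that minimum is a starting point of its own, with a barrier that comes to 24.7 kcal/mol above the complex of the two partners, in electronic energy at ωB97M-V/def2-TZVP//B3LYP-D3(BJ)/def2-SVP in the gas phase. Counted from the complex of the two partners the barrier in electronic energy at B3LYP-D3(BJ)/def2-SVP in the gas phase is 5.1 kcal/mol higher than counted from the separated molecules. The depth of the complex is no sharp number here: in a double-zeta basis close partners borrow each other's basis functions, and that lowers both the complex and the transition state by a few kcal/mol against the separated molecules.

Next we hold the geometries fixed and change the method. The barrier in electronic energy above the separated molecules in the gas phase, always with the saddle point and the minima on both sides as optimised at B3LYP-D3(BJ)/def2-SVP, comes to 14.0 kcal/mol at B3LYP-D3(BJ)/def2-SVP, 19.6 kcal/mol at M06-2X/def2-TZVP, 14.9 kcal/mol at PBE0-D3(BJ)/def2-TZVP and 20.8 kcal/mol at ωB97M-V/def2-TZVP. Let us take two of these shifts one at a time. Set against B3LYP-D3(BJ)/def2-SVP, M06-2X/def2-TZVP//B3LYP-D3(BJ)/def2-SVP raises the barrier, counted from the separated molecules, by 5.6 kcal/mol; both barriers are in electronic energy in the gas phase. Set against B3LYP-D3(BJ)/def2-SVP, PBE0-D3(BJ)/def2-TZVP//B3LYP-D3(BJ)/def2-SVP moves the barrier, counted from the separated molecules, by 0.9 kcal/mol: the two values count as about the same; both barriers are in electronic energy in the gas phase.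

Last, we turn to the surroundings of the molecules. The barrier, counted from the separated molecules, rises by 1.1 kcal/mol on the way from the gas phase into a conductor-like polarizable continuum model of acetonitrile, at B3LYP-D3(BJ)/def2-SVP, in electronic energy. The barrier, counted from the separated molecules, moves by 0.2 kcal/mol on the way from the gas phase into the SMD (solvation model based on density) continuum model of acetonitrile, at B3LYP-D3(BJ)/def2-SVP, in electronic energy: the two values count as about the same. Two further shifts close this part. The barrier, counted from the separated molecules, moves by 0.6 kcal/mol on the way from the gas phase into a conductor-like polarizable continuum model of toluene, at B3LYP-D3(BJ)/def2-SVP, in electronic energy: the two values count as about the same. The barrier, counted from the separated molecules, moves by 0.1 kcal/mol on the way from the gas phase into the SMD (solvation model based on density) continuum model of toluene, at B3LYP-D3(BJ)/def2-SVP, in electronic energy: the two values count as about the same.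

Where does the step lead? The calculation reaches a -33.9 kcal/mol reaction energy between the separate, relaxed molecules of the two sides, in electronic energy at ωB97M-V/def2-TZVP//B3LYP-D3(BJ)/def2-SVP in the gas phase. The blind forecast of -30.0 kcal/mol for the reaction energy in electronic energy between the separate, relaxed molecules of the two sides at ωB97M-V/def2-TZVP//B3LYP-D3(BJ)/def2-SVP in the gas phase was 3.9 kcal/mol too high. Along the path we find a -28.5 kcal/mol reaction energy between the minima at the two ends of the path, in electronic energy at ωB97M-V/def2-TZVP//B3LYP-D3(BJ)/def2-SVP in the gas phase. The geometries' own method has a -26.5 kcal/mol reaction energy between the minima at the two ends of the path, in electronic energy at B3LYP-D3(BJ)/def2-SVP in the gas phase.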